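What a forecaster could see in this case was confined to the drawn structures, the bonds that change, the level, the medium and the question asked; what it could not see was any number of the calculation. Written with its atom labels, the step is `Br[c:4]1[cH:5][cH:9]o[cH:2]1.FC(F)(F)/[N:1]=[CH:6]/c1ccccc1>>FC(F)(F)[N:1]1[C@H:9]2O[C@H:2]([C:4](Br)=[CH:5]2)[C@@H:6]1c1ccccc1`. The step drawn here, read from left to right, is a hetero-Diels-Alder reaction of a diene with a heterodienophile. Partner A is `Br[c:4]1[cH:5][cH:9]o[cH:2]1`, which bears C2, C4, C5 and C9, and partner B is `FC(F)(F)/[N:1]=[CH:6]/c1ccccc1`, which bears N1 and C6.

Partner A is a five-membered ring of four carbons and one oxygen. C2 and C9 are the two carbons bonded to that oxygen, and bromine is bonded to C4. Partner B has a double bond between C6 and N1, with a phenyl group on C6 and a trifluoromethyl group on N1. Two bonds form, C2-C6 and C9-N1, and the product is a bicyclic amine in which the oxygen bridges C2 and C9. Reading the two sides of the drawing, C6-N1 drops to a single bond and C4-C5 rises to a double bond.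

From these structures the forecaster reasoned that the oxygen ring would be a reluctant diene, because it would give up a stabilisation of its own. The trifluoromethyl group should drain electron density from the C6-N1 double bond and make C6 strongly electrophilic, and this should work against that reluctance. The forecaster judged the height of the barrier from these two effects. The forecaster reasoned that C2 would reach toward the electrophilic C6, and that C2-C6 would be the shorter of the two new bonds at the transition state. The forecaster argued that C9-N1 would stay long, because nitrogen would be the less electrophilic end and would carry the trifluoromethyl group. The forecaster concluded that the transition state would lie in the middle of the path, because C2-C6 would be on its way while C9-N1 would still be long.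

Turning to the calculation, unless the sentence names something else, read every energy as electronic energy at B3LYP-D3(BJ)/def2-TZVP on geometries from B3LYP-D3(BJ)/def2-SVP in the gas phase and every barrier as measured from the separated molecules. Along the path the bonds change in one stage. The climb to the saddle point can be taken apart by partner: the 25.7 kcal/mol of electronic energy to distort partner A, the 23.7 kcal/mol of electronic energy to distort partner B and the electronic interaction energy of -28.5 kcal/mol between them add up to the barrier of 20.9 kcal/mol in electronic energy above the separated molecules at B3LYP-D3(BJ)/def2-SVP in the gas phase. Between the two partners, the electronic distortion energy of partner B at B3LYP-D3(BJ)/def2-SVP in the gas phase, 23.7 kcal/mol, is smaller than that of partner A, 25.7 kcal/mol. For the step as a whole the calculation arrives at a barrier that comes to 25.6 kcal/mol in electronic energy above the separated molecules at B3LYP-D3(BJ)/def2-TZVP//B3LYP-D3(BJ)/def2-SVP in the gas phase. The blind forecast of 26.0 kcal/mol for the barrier in electronic energy above the separated molecules at B3LYP-D3(BJ)/def2-TZVP//B3LYP-D3(BJ)/def2-SVP in the gas phase proved 0.4 kcal/mol too high, which counts as a hit. The overall balance of the step is a reaction energy of 4.0 kcal/mol in electronic energy between the separate, relaxed molecules of the two sides at B3LYP-D3(BJ)/def2-TZVP//B3LYP-D3(BJ)/def2-SVP in the gas phase.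

The geometry of the saddle point comes next, and the optimised structure has C2-C6 measuring 1.92 Å at the transition state. The forecast of 2.10 Å for C2-C6 proved 0.18 Å too long. The second new bond appears as C9-N1 measuring 2.16 Å. The forecast of 2.45 Å for C9-N1 proved 0.29 Å too long. At the other end stand C2-C6 measuring 1.58 Å at the product end of the path and C9-N1 measuring 1.49 Å.

For what follows, charges are IAO charges and bond orders are Wiberg bond orders in the IAO basis, at B3LYP-D3(BJ)/def2-SVP. Across the pair of molecules, partner A has given up 0.30 e of charge at the transition state, and partner B has taken up 0.30 e of charge at the transition state. Within the ring of partner A the computed structure has C4-C5 with a bond order of 1.57 at the transition state, C2-C4 with a bond order of 1.17 and C5-C9 with a bond order of 1.26. Partner B contributes C6-N1 with a bond order of 1.29. For the new bonds, the bond order of C9-N1 at the transition state, 0.35, is smaller than that of C2-C6, 0.56. C2-C6 has made 60% of its change in bond order at the transition state, and C9-N1 has made 37% of its change in bond order. C2-C6 is further along than C9-N1 at the transition state, with a synchronicity of 0.76 at the transition state. The two forming bonds have made 49% of their change in bond order on average at the transition state. The blind forecast that the transition state would be central holds: the transition state is central. B3LYP-D3(BJ)/def2-TZVP puts this step's reaction energy too high: on the same geometries ωB97M-V/def2-TZVP gives -6.2 kcal/mol. In electronic energy the step is therefore downhill, not uphill.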